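What happens to the bonds when carbon monoxide meets this nitrogen compound, and how high is the barrier?

Begin with the drawing and the groups on its reacting atoms: `[C-:5]#[O+:4].[H]/N=C(/N)[N:3](C)/[CH:7]=N\[H]>>[H]/N=C(/N)[N:3](C)[C:5](=[O:4])/[CH:7]=N\[H]`. The steps classed with this one are steps that start from two molecules, taken from a public data set and computed anew; they share one pattern of bonds with it: a carbon-carbon bond forms, a carbon-nitrogen bond forms, a carbon-nitrogen bond breaks and a carbon-oxygen triple bond becomes a double bond. The class takes in which changing bonds share an atom and leaves out all else in a structure; in size the members go up to 10 non-hydrogen atoms.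

Carbon monoxide supplies C5 and O4, joined by a triple bond, with a formal negative charge on C5 and a formal positive charge on O4. The other molecule is an open chain, and at its centre stands N3, a nitrogen with three carbon neighbours. One of these is a methyl group. Another is a carbon that bears an amino group and an imine group with a hydrogen on its nitrogen. The remaining neighbour is C7, which bears one hydrogen and a double bond to a second imine nitrogen, also with a hydrogen on it. N3-C7 is the single bond that breaks. C5-C7 forms, and N3-C5 forms. C5-O4 drops to a double bond. At the saddle point N3, C5 and C7 form a three-membered ring, and O4 lies outside it. In the product a new carbonyl group, with C5 as its carbon, links N3 to C7.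

Counted from the separated molecules: electronic energies, gas phase, geometries from B3LYP-D3(BJ)/def2-SVP throughout. Between B3LYP/def2-SVP and B3LYP-D3(BJ)/def2-SVP this step's barrier moves by -3.8 kcal/mol: from 67.5 kcal/mol to 63.7 kcal/mol. That move has a median of -3.4 kcal/mol in its class (68 steps computed alike) and runs from -4.0 kcal/mol to -2.9 kcal/mol in eight of ten: this step lies inside that span. What carries over to a next step computed alike is the barrier at B3LYP/def2-SVP plus the class's median, with an allowance of 0.6 kcal/mol, as an estimate of the barrier at B3LYP-D3(BJ)/def2-SVP: in the class itself that held for eight of ten or more of the steps. Left as it stands, this step's 67.5 kcal/mol at B3LYP/def2-SVP lies 3.8 kcal/mol from its barrier at B3LYP-D3(BJ)/def2-SVP; the class's median added gives a sum of 64.1 kcal/mol, 0.4 kcal/mol away: within the allowance. This step is one of the 68 steps counted.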